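`Fc1cc2[c:4]([C:6](=[O:2])[O-:8])[n:7][o:10][c:9]2cc1C(F)(F)F`

A: Two bonds have to break: C6-C4 and N7-O10. The step as drawn is `Fc1cc2[c:4]([C:6](=[O:2])[O-:8])[n:7][o:10][c:9]2cc1C(F)(F)F>>[O:2]=[C:6]=[O:8].Fc1cc([C:4]#[N:7])[c:9]([O-:10])cc1C(F)(F)F`.

B: What does that step belong to?

A: The step drawn here, read from left to right, is a Kemp decarboxylation, in which a 1,2-benzisoxazole-3-carboxylate loses carbon dioxide as the N-O bond breaks, drawn as one step.

B: Walk me through the left side. What is bonded to what in `O=C([O-])c1noc2cc(C(F)(F)F)c(F)cc12`?

A: The five-membered ring holds C4, N7, O10, C9 and the unlabelled carbon bonded to C4. That unlabelled carbon and C9 are shared with the benzene ring. Outside the five-membered ring, C4 carries C6, and C6 carries O2 and O8. The negative charge stands on O8.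

B: And the fluorine and the trifluoromethyl group?

A: They stand on two neighbouring carbons of the benzene ring, and the drawing shows them unchanged on the right side.

B: What does the right side hold?

A: C6 leaves with O2 and O8 as `[O:2]=[C:6]=[O:8]`, and O8-C6 rises to a double bond. The other product is `[N:7]#[C:4]c1cc(F)c(C(F)(F)F)c[c:9]1[O-:10]`. There C4 and N7 form the cyano group, joined by a triple bond, and the five-membered ring is open. O10 stays on C9 and now bears the negative charge.

B: How are energies and bond orders counted for this path?

A: Here the level is B3LYP-D3(BJ)/ma-def2-SVP (with p functions on hydrogen) in a conductor-like polarizable continuum model of acetonitrile, energies are told in electronic energy and a barrier is measured from the minimum at the reactant end of the path, save where something else is named; the geometries were optimised in that medium too. Charges are IAO charges and bond orders are Wiberg bond orders in the IAO basis.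

B: Then follow the path from the reactant end. Where do C6-C4 and N7-O10 stand?

A: 1% into the stretch of the path in which the bonds change, the electronic energy at B3LYP-D3(BJ)/ma-def2-SVP (with p functions on hydrogen) in a conductor-like polarizable continuum model of acetonitrile stands at 4.0 kcal/mol above the minimum at the reactant end of the path; C6-C4 is 1.56 Å long (bond order 0.87), N7-O10 is 1.45 Å long (0.99).

B: Where does the transition state lie?

A: The transition state lies at 54% of the stretch of the path in which the bonds change.

B: How high is it?

A: The calculation finds a 20.3 kcal/mol barrier at B3LYP-D3(BJ)/ma-def2-SVP (with p functions on hydrogen) in a conductor-like polarizable continuum model of acetonitrile, in electronic energy, above the minimum at the reactant end of the path. Beside it stands a 28.3 kcal/mol barrier at ωB97M-V/def2-TZVP//B3LYP-D3(BJ)/ma-def2-SVP (with p functions on hydrogen) in a conductor-like polarizable continuum model of acetonitrile, in electronic energy, above the minimum at the reactant end of the path.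

B: Is that transition state early or late?

A: Early or late is judged here by the bond orders: on average the two breaking bonds have come 55% of their way at the transition state (early under 40%, late over 60%), which makes it central; the place on the way, in per cent of the stretch, is a second measure. The path has a single stage.

B: What do C6-C4 and N7-O10 show beyond the transition state?

A: 98% into the stretch of the path in which the bonds change, the electronic energy at B3LYP-D3(BJ)/ma-def2-SVP (with p functions on hydrogen) in a conductor-like polarizable continuum model of acetonitrile stands at 4.0 kcal/mol above the minimum at the reactant end of the path; C6-C4 is 2.28 Å long (bond order 0.07), N7-O10 is 2.48 Å long (0.05). The path goes on beyond the point at 98% of that stretch: the energy there is still 28.8 kcal/mol above the minimum at the product end of the path. The step has a reaction energy of -24.8 kcal/mol at B3LYP-D3(BJ)/ma-def2-SVP (with p functions on hydrogen) in a conductor-like polarizable continuum model of acetonitrile, in electronic energy, between the minima at the two ends of the path.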